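What happens at the named atoms in the step `C[C:3]#[C:8]C.Fc1ccccc1[S:4][OH:9]>>C/[CH:3]=[C:8](\C)[S@@:4](c1ccccc1F)=[O:9]`, and how high is its barrier? In the alkyne `C[C:3]#[C:8]C`, the two reacting carbons C3 and C8 are joined by the triple bond, and each of them bears one methyl group. In the sulfenic acid `[OH:9][S:4]c1ccccc1F`, sulfur S4 bears an aryl ring and the oxygen O9, and O9 carries the hydrogen H9. The ring has a fluorine on the carbon next to the one bonded to S4. The step drawn here, read from left to right, is a syn addition of a sulfenic acid to an alkyne over five centres, giving the vinyl sulfoxide. The hydrogen H9 passes from oxygen to carbon: O9-H9 breaks and C3-H9 forms. At the other alkyne carbon, sulfur becomes attached: C8-S4 forms in the same step. C3-C8 drops to a double bond. In the product `C/[CH:3]=[C:8](\C)[S@:4](=[O:9])c1ccccc1F`, C3 now bears the former H9 and a methyl group, and C8 bears a methyl group and S4. S4 now has three substituents as drawn, namely C8, the aryl ring and O9, and O9 carries no hydrogen and is drawn with a double bond to sulfur. In the steps of this class two molecules meet at the saddle point; either barrier is a height above the separated molecules; energies, harmonic frequencies and geometries are from B3LYP-D3(BJ)/def2-SVP, each gas ideal, 1 atm, 298.15 K. From electronic to Gibbs free energy a barrier adds three changes: zero-point energy, thermal enthalpy, and entropy times minus the temperature. A correction of +11.2 kcal/mol leads from this step's barrier of 9.5 kcal/mol in electronic energy to 20.7 kcal/mol in free energy. By itself the entropy term is +13.4 kcal/mol: two molecules that moved freely are one unit at the saddle point, and that motion is now vibration. 338 steps counted for the class: a median correction of +10.7 kcal/mol, four in five between +9.4 kcal/mol and +12.2 kcal/mol; this step's correction lies inside that range. On a further step of the class add 10.7 kcal/mol to the electronic barrier and keep a margin of 1.5 kcal/mol: that held in at least four of five counted steps. This step's own sum, 20.2 kcal/mol, misses the computed 20.7 kcal/mol by 0.5 kcal/mol: inside the margin.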